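I start with the drawing: `C1CC1[NH2+:8][BH3-:1].C/[N:5]=[CH:3]/C1CC1>>C1CC1[NH:8][BH2:1].C[NH:5][CH2:3]C1CC1`. I read the left side. N8 carries a cyclopropyl group, H8 and one further hydrogen, and it is bonded to B1. B1 carries H1 and two further hydrogens. The drawing puts a formal plus charge on N8 and a formal minus charge on B1. Now the other partner. N5 carries a methyl group and is double-bonded to C3. C3 carries a hydrogen and a second cyclopropyl group. Both cyclopropyl groups appear unchanged on the right side.

The step drawn here, read from left to right, is a transfer of two hydrogens from an amine borane to an imine.

I list what must happen. H8 leaves N8 and ends on N5. H1 leaves B1 and ends on C3. N8 and B1 are neighbours, so both hydrogens leave one bonded pair. N5 and C3 are neighbours too, so both hydrogens arrive on one bonded pair. Two bonds form, H8-N5 and H1-C3. Two bonds break, H8-N8 and B1-H1. C3-N5 drops to a single bond. On the right side N8 and B1 carry no formal charge.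

I need my terms fixed now. Unless something else is named, an energy here is an electronic energy at B3LYP-D3(BJ)/def2-SVP in the gas phase and a barrier is counted from the complex of the two partners. Also, bond orders are Wiberg bond orders in the IAO basis and charges are IAO charges.

I watch H8 and H1 and the four bonds they take part in. 25% of the way along the stretch of the path in which the bonds change, the electronic energy at B3LYP-D3(BJ)/def2-SVP in the gas phase lies 15.2 kcal/mol above the complex of the two partners; H8-N5 measures 1.56 Å (bond order 0.20), H1-C3 measures 1.82 Å (0.11), H8-N8 measures 1.08 Å (0.69), B1-H1 measures 1.23 Å (0.84).

Where does the transition state lie? The transition state is reached at 42% of the stretch of the path in which the bonds change. How high is that point? The climb comes out as a barrier of 20.2 kcal/mol at B3LYP-D3(BJ)/def2-SVP in the gas phase, in electronic energy, above the complex of the two partners. Right beside it stands a barrier of 24.3 kcal/mol at ωB97M-V/def2-TZVP//B3LYP-D3(BJ)/def2-SVP in the gas phase, in electronic energy, above the complex of the two partners.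

What kind of transition state is this, early or late? At the transition state the four forming and breaking bonds stand, on average, at 38% of their change in bond order; under 40% counts as early and over 60% as late, so it is early; the per cent of the stretch measures something else, the place on the way. H8 has two bonds to weigh, H8-N8 and H8-N5. At the transition state, H8-N8 and H8-N5 are about equally far along. H1 has two as well, B1-H1 and H1-C3. At the transition state, B1-H1 and H1-C3 are about equally far along. I settle the shape of the path. The path runs in one stage.

I go past the transition state and read the same four bonds again, H8-N5, H1-C3, H8-N8 and B1-H1. 97% of the way along the stretch of the path in which the bonds change, the electronic energy at B3LYP-D3(BJ)/def2-SVP in the gas phase lies 8.6 kcal/mol below the complex of the two partners; H8-N5 measures 1.02 Å (bond order 0.88), H1-C3 measures 1.12 Å (0.85), H8-N8 measures 2.03 Å (0.03), B1-H1 measures 1.89 Å (0.08). At 97% of that stretch the path is not yet at its end: the energy there lies 7.5 kcal/mol above the minimum at the product end of the path. The step carries a -16.1 kcal/mol reaction energy at B3LYP-D3(BJ)/def2-SVP in the gas phase, in electronic energy, between the minima at the two ends of the path.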